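`CC(C)(C)[C:2]1=[C:9](Cl)[CH2:7][C:8](=[O:1])[CH2:6]1`

Let us put the molecule on the board and read it before we say anything about energy. The ring has five atoms. Going round it we meet C2, C9, C7, C8 and C6. C2 carries the tert-butyl group and C9 carries a chlorine, and these two carbons share the double bond of the ring. C8 is the carbonyl carbon, with O1 on it. Its two ring neighbours are the methylene carbons C6 and C7. C6 sits next to C2, at the tert-butyl end, and C7 sits next to C9, at the chlorine end. We keep these two sides apart on the board.

Here is the step as drawn: `CC(C)(C)[C:2]1=[C:9](Cl)[CH2:7][C:8](=[O:1])[CH2:6]1>>CC(C)(C)[C:2]([C:9](Cl)=[CH2:7])=[CH2:6].[C-:8]#[O+:1]`.

As drawn, from left to right, this step is a cheletropic loss of carbon monoxide from a cyclic ketone to a diene.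

Reading across the arrow, we can list the bonds. C7-C8 and C6-C8 break, and C8 leaves with O1 attached. C7-C9 rises to a double bond, C2-C6 rises to a double bond, C8-O1 rises to a triple bond, and C9-C2 drops to a single bond. On the right-hand side the ring is gone, and C6, C2, C9 and C7 stand in a chain with a double bond at each end.

What should we expect from these structures alone? The forecaster reasoned that the tert-butyl group on C2 would press on C6. The forecaster argued that flattening the ring at that end would bring relief by lengthening C6-C8. To the forecaster, the chlorine on C9 would withdraw electron density and make C7 less willing to take on partial carbanion or radical character early, but the carbanion part of this is mistaken, since such withdrawal stabilises a nearby negative charge. The forecaster concluded that C6-C8 should stretch ahead of C7-C8. The path would then pass one transition state in two stages, an early one of C6-C8 lengthening and a later one in which C7-C8 would break. The forecaster judged the step strongly uphill in electronic energy, and it reasoned that such a step should have a product-like, late transition state. The forecaster reasoned that the barrier would come from a ring carbonyl being ejected by simultaneous weakening of two sigma bonds, and it expected no help from added conjugation.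

Now we leave those expectations on the board and turn to the calculation. Unless something else is named, an energy here is an electronic energy at B3LYP-D3(BJ)/def2-SVP in the gas phase, and a barrier is counted from the minimum at the reactant end of the path. Bond orders are Wiberg bond orders in the IAO basis.

We start walking along the path. On the way up, the ring bonds at C8 are where we look: at 27% of the stretch of the path in which the bonds change the electronic energy at B3LYP-D3(BJ)/def2-SVP in the gas phase is 42.8 kcal/mol above the minimum at the reactant end of the path, with C7-C8 at 1.85 Å (bond order 0.74), C6-C8 at 1.82 Å (0.76).

We move on to the top of the path. Where does the transition state lie? The transition state lies at 52% of the stretch of the path in which the bonds change. The blind forecast that the transition state would be late does not hold: judged by how far the bond changes have come, the transition state is central.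

How high is that top? For the climb the calculation finds a 57.5 kcal/mol barrier in electronic energy above the minimum at the reactant end of the path at B3LYP-D3(BJ)/def2-SVP in the gas phase. Beside it stands a 59.8 kcal/mol barrier in electronic energy above the minimum at the reactant end of the path at ωB97M-V/def2-TZVP//B3LYP-D3(BJ)/def2-SVP in the gas phase. As for the height, the blind forecast of 50.0 kcal/mol for the barrier in electronic energy above the minimum at the reactant end of the path at B3LYP-D3(BJ)/def2-SVP in the gas phase was 7.5 kcal/mol too low.

Now the timing of the two ring bonds at C8. Do they change together, or one after the other? C7-C8 reaches half of its change at 47% of the stretch of the path in which the bonds change, and C6-C8 reaches half of its change at 47% of that stretch. C7-C8 and C6-C8 are about equally far along at the transition state. On the sequence, the blind forecast that C6-C8 would change before C7-C8 along the path does not hold: along the path C7-C8 and C6-C8 change together. The forecast that the path would run in two stages does not hold: the path runs in one stage.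

We cross to the other side of the saddle point and look at the same two bonds again: at 96% of the stretch of the path in which the bonds change the electronic energy at B3LYP-D3(BJ)/def2-SVP in the gas phase is 42.4 kcal/mol above the minimum at the reactant end of the path, with C7-C8 at 2.64 Å (bond order 0.06), C6-C8 at 2.62 Å (0.07).

The point at 96% of that stretch is not the path's end: its energy stands 12.1 kcal/mol above the minimum at the product end of the path. The calculation gives a reaction energy in electronic energy between the minima at the two ends of the path at B3LYP-D3(BJ)/def2-SVP in the gas phase that comes to 30.3 kcal/mol. This step's reaction energy is better taken from ωB97M-V/def2-TZVP, which on the same geometries gives +25.8 kcal/mol.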